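Look at the two molecules as drawn. On one side you have furan, `o1[cH:3][cH:9][cH:4][cH:5]1`, a five-membered ring with its oxygen between C3 and C5. Those two carbons carry hydrogen and nothing else, and C9 and C4 complete the ring between them. On the other side stands the alkene `COC(=O)[C:8](Br)=[CH2:2]`. What sits on its two ends? C2 is a plain methylene end, while C8 carries both a bromine and the ester group.

Which bonds must change? Bring the ends of the alkene to C3 and C5: C3-C2 forms, and C5-C8 forms as well, two new bonds. Around them, C2-C8 drops to a single bond, C3-C9 and C4-C5 each drop to a single bond, and C9-C4 rises to a double bond. Follow C8 into the product: it is bonded to the bromine, the ester group, C2 and C5, and it carries no hydrogen. In the drawn products the oxygen links C3 and C5 as a bridge, and the carbons C3, C9, C4, C5, C8 and C2 make a six-membered ring.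

Where, then, is the fork? Both paths change the same bonds, and they go by two names, endo and exo. The endo path ends at `COC(=O)[C@@:8]1(Br)[CH2:2][C@H:3]2[CH:9]=[CH:4][C@@H:5]1O2`. The exo path ends at `COC(=O)[C@:8]1(Br)[CH2:2][C@H:3]2[CH:9]=[CH:4][C@@H:5]1O2`. These two products differ at C8.

What can you say from the structures alone? The forecaster reasoned that one of the two groups on C8 would have to go on the inside in either path. The endo path was thought to place the ester group there. Its carbonyl should then overlap a little with the inner carbons of the diene. The exo path would put the bromine on the inside instead. There, the forecaster thought, it should meet repulsion from the lone pairs of the ring oxygen and contact with the hydrogens on C9 and C4, but the first of these is a mistake, since an inside bromine points away from that oxygen. The forecaster judged that this bromine placement would be the worse of the two. The forecaster expected that the endo path would have the lower barrier.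

Barriers are counted from the separated molecules; unless something else is named they are given in electronic energy, in the gas phase, at ωB97M-V/def2-TZVP//B3LYP-D3(BJ)/def2-SVP. The blind forecast that the endo path would have the lower barrier does not hold: the barrier in electronic energy above the separated molecules at ωB97M-V/def2-TZVP//B3LYP-D3(BJ)/def2-SVP in the gas phase on the endo path, 18.0 kcal/mol, and that on the exo path, 18.8 kcal/mol, are about the same.

How do the two saddle points look? On both paths the reacting atoms form a ring of six atoms, and the ester carbonyl is s-cis to the reacting C2-C8 double bond. One convention for what comes next: bond orders are Wiberg bond orders in the IAO basis, at B3LYP-D3(BJ)/def2-SVP. How far has each new bond come on the endo path? The optimised structure has 1.88 Å for C3-C2 and 2.46 Å for C5-C8 at the endo transition state. At the endo transition state, C5-C8 is less advanced than C3-C2. Is the picture the same on the other side? Now turn to the exo path. Its saddle point shows 1.87 Å for C3-C2 and 2.49 Å for C5-C8 at the exo transition state, and C3-C2 is further along than C5-C8 at the exo transition state.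

Put the two barriers next to each other: the barrier in electronic energy above the separated molecules at ωB97M-V/def2-TZVP//B3LYP-D3(BJ)/def2-SVP in the gas phase of the exo path and that of the endo path lie 0.8 kcal/mol apart, which counts as about the same. The endo path and the exo path lie too close to name a winner.

What else can you set side by side at the saddle points? The two paths are about the same in the C3-C2 distance, the mean share of their change in bond order that the two forming bonds have made and the synchronicity, all at the transition state. The transition state is central in both paths.

Now the two products: the reaction energy in electronic energy between the separate, relaxed molecules of the two sides at ωB97M-V/def2-TZVP//B3LYP-D3(BJ)/def2-SVP in the gas phase on the endo path, -15.3 kcal/mol, and that on the exo path, -15.0 kcal/mol, are about the same. Finally, look at the pair of barriers from the geometry calculation: the barrier in electronic energy above the separated molecules at B3LYP-D3(BJ)/def2-SVP in the gas phase on the endo path, 13.7 kcal/mol, and that on the exo path, 14.3 kcal/mol, are about the same.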